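An amino group and a hydroperoxy group sit on neighbouring carbons in the structures as drawn: `C[CH:6]([NH2:1])[CH2:5][O:3]O>>C[CH:6]([O:3]O)[CH2:5][NH2:1]`. The class of this step gathers steps that start from one molecule, drawn from two public data sets and recomputed alike, in each of which, as here, a carbon-nitrogen bond forms, a carbon-oxygen bond forms, a carbon-nitrogen bond breaks and a carbon-oxygen bond breaks. For the class it counts which bonds change and which of them share an atom, nothing else in the molecule; no member has more than 10 non-hydrogen atoms.

What does the reactant carry at its reacting atoms? It is an open chain of three carbons, and no atom bears a formal charge as drawn. C6 is the middle carbon of the chain: it bears N1, a methyl group, one hydrogen and C5. N1 is the nitrogen of a primary amino group and carries two hydrogens. C5 is a methylene carbon that bears O3. O3 is the inner oxygen of the hydroperoxy group, and the outer oxygen, which has no label, carries the hydroxyl hydrogen.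

Which bonds change in this step? C6-N1 and C5-O3 break. C5-N1 and C6-O3 form. Two bonds break and two form, all at the same two carbons.

What shape do the reacting atoms take at the saddle point? There, C5, C6, N1 and O3 form a ring of four atoms.

What is new in the product? It is an isomer of the reactant: C5 now bears the amino group, and C6 now bears the hydroperoxy group.

What barrier does the calculation give for this exchange?

The geometries come from B3LYP-D3(BJ)/def2-SVP; the barriers, electronic energies in the gas phase, count from the minimum at the reactant end of the path. Between B3LYP-D3(BJ)/def2-SVP and ωB97M-V/def2-TZVP this step's barrier moves by -2.9 kcal/mol: from 81.3 kcal/mol to 78.4 kcal/mol. Eight of ten of the 107 steps of its class computed alike show a move between -1.9 kcal/mol and +6.9 kcal/mol, with a median of +1.4 kcal/mol: this step lies under the lower end of that span. The class moves by +1.4 kcal/mol in the median, by less than its allowance; on a single step the median may help or not; what carries over to a next step computed alike is the barrier at B3LYP-D3(BJ)/def2-SVP plus the class's median, with an allowance of 5.5 kcal/mol, as an estimate of the barrier at ωB97M-V/def2-TZVP: the sum lay that near in eight of ten or more of the steps counted. 2.9 kcal/mol is this step's miss with nothing added, 4.3 kcal/mol its miss with the median added (81.3 kcal/mol gives 82.7 kcal/mol, against 78.4 kcal/mol at ωB97M-V/def2-TZVP); the second is within the allowance; on this step the median added makes the miss larger, not smaller; that allowance is the span's longer side from the median: a step can lie beyond the end nearer the median and within the allowance. This step belongs to the 107 steps counted.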